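As drawn, `C[N:8]=[O:7]` carries a methyl group on N8, which is doubly bonded to O7. Its partner `C=C[NH2:2]` has an amino nitrogen N2 attached directly to a vinyl group, and N2 bears the hydrogen H2 that is transferred. The product `C=C[NH:2][N:8](C)[OH:7]` shows what has to happen. N8-N2 forms, joining the two molecules through their nitrogen atoms. O7-H2 forms and N2-H2 breaks, and this places the hydrogen on oxygen. N8-O7 drops to a single bond. The vinyl group and the methyl group appear unchanged on both sides of the equation; they sit next to the reacting atoms and take no drawn part in the step.

All of these changes occur in one step, and at the saddle point the reacting atoms N2, H2, O7 and N8 form a ring of four atoms. The saddle point and the minima on both sides of it were optimised at B3LYP-D3(BJ)/def2-SVP in the gas phase; every other level discussed below is a single point on those geometries.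

Two questions are open. How high is the barrier for a hydrogen transfer through a ring of this size? And how far does the number depend on the level at which it is evaluated?

As a convention for what comes next, energies are given in electronic energy at B3LYP-D3(BJ)/def2-SVP in the gas phase, unless something else is named, and a barrier is counted from the separated molecules. For the passage over this saddle point the optimisation level gives a 40.9 kcal/mol barrier in electronic energy above the separated molecules at B3LYP-D3(BJ)/def2-SVP in the gas phase. The same treatment with the dispersion term left out yields a 44.7 kcal/mol barrier in electronic energy above the separated molecules at B3LYP/def2-SVP//B3LYP-D3(BJ)/def2-SVP in the gas phase. Stated as a difference, at B3LYP-D3(BJ)/def2-SVP, in electronic energy, the D3(BJ) dispersion term lowers the barrier, counted from the separated molecules, by 3.8 kcal/mol.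

The two remaining levels use another basis set as well. One of them returns a 41.6 kcal/mol barrier in electronic energy above the separated molecules at M06-2X/def2-TZVP//B3LYP-D3(BJ)/def2-SVP in the gas phase. Against the geometry's own level, going from B3LYP-D3(BJ)/def2-SVP to M06-2X/def2-TZVP//B3LYP-D3(BJ)/def2-SVP, in electronic energy in the gas phase, moves the barrier, counted from the separated molecules, by 0.7 kcal/mol, which counts as about the same. The other returns a 42.0 kcal/mol barrier in electronic energy above the separated molecules at ωB97M-V/def2-TZVP//B3LYP-D3(BJ)/def2-SVP in the gas phase. For this last case, going from B3LYP-D3(BJ)/def2-SVP to ωB97M-V/def2-TZVP//B3LYP-D3(BJ)/def2-SVP, in electronic energy in the gas phase, raises the barrier, counted from the separated molecules, by 1.1 kcal/mol.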